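What could the forecaster see, and what not? It saw the structures and the bonds that change, and it saw no number of the calculation. The reaction as drawn, with its reacting atoms labelled, is `O(C)[c:4]1ccc(C(/C=C\CN2CCC[C@H](C(O)=O)C2)c2ccc(OC)cc2)[cH:1][cH:3]1.[CH3:6]>>[C@@H]1(CCCN(C1)C/C=C\[C@@H](c1ccc(cc1)OC)C1[CH:1][C@@H:3]([C:4](OC)=CC=1)[CH3:6])C(O)=O`.

The drawing shows an addition of a small carbon radical to a carbon of a six-membered aromatic ring.

What can be read from the drawing alone? C3 is a ring carbon bearing hydrogen, and its neighbours in the ring are C1 and C4, with the methoxy group on C4. C3-C6 is the new bond. C3-C1 becomes a single bond, and C4-C3 becomes a single bond.

What would a reader of these structures need to settle first? The height of the barrier comes first, and the forecaster began from the partners. The methyl radical should be nearly neutral in polarity, and the forecaster reasoned that the ring would give it no strong polar assistance. The methoxy group should change the barrier only slightly. The remote amino acid chain should act as a spectator. The forecaster argued that the electronic part of the barrier would resemble that of simple arenes. Bringing two separate species together should cost translational and rotational entropy, and the forecaster reasoned that this cost would come on top of the electronic part. The forecaster pictured an early transition state, so it reasoned that the forming C3-C6 bond should stay long, well beyond a normal single bond.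

Before any energy can be weighed, its terms must be plain: the scale is gas-phase free energy (298 K and 1 atm, low modes treated after Grimme), from the isolated molecules.

A neural network potential named OrbMol v2 gave the coordinates and energies.

How high, then, is the climb? The calculation returns a barrier of 18.4 kcal/mol. The blind forecast of 18.0 kcal/mol for the barrier came out 0.4 kcal/mol too low. One starting conformer underlies the barrier.

What does the whole step amount to? The two sides differ by a reaction energy of -6.3 kcal/mol, between the separated, relaxed molecules of the two sides.

Now the geometry, picture by picture. What do the ring bonds at C3 look like in the reactant? The substrate has C3-C1 at 1.38 Å at the path's reactant end and a C4-C3 distance of 1.39 Å at the path's start. The saddle point shows a C3-C1 length of 1.41 Å at the saddle point and a C4-C3 distance of 1.41 Å at the transition state. The product has C3-C1 measuring 1.50 Å at the path's end and a C4-C3 distance of 1.50 Å at the product end of the path, along with C3-C6 measuring 1.54 Å in the path's last minimum.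

What remains to be asked is the distance of the new bond at the saddle point, and the optimised structure has C3-C6 at 2.20 Å in the transition state. The forecast of 2.30 Å for C3-C6 came out 0.10 Å too long. The potential mimics ωB97M-V with def2-TZVPD. A correction fitted to DFT on related steps raised the energy of the separated reactants by four tenths of a kcal/mol.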